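How far apart do two kinds of calculation place the barrier of the step `CC(C)=C(C)N[CH:7](N)[OH:8]>>CC(C)=C(C)N[C:7](N)=[O:8].[H][H]`, how does that gap stand among the steps of its class, and what allowance does it give for a next step?

In the reactant, C7 carries four single bonds: to H7, to the hydroxyl oxygen O8, to an amino group and to a second nitrogen. That second nitrogen bears one hydrogen and joins C7 to an alkene carbon, which holds a methyl group and is double-bonded to a carbon with two methyl groups. O8 is bonded to C7 and H8 alone. A class here gathers steps in which the same bonds change; in this step a hydrogen-hydrogen bond forms, a carbon-hydrogen bond breaks, a hydrogen-oxygen bond breaks and a carbon-oxygen single bond becomes a double bond; its fellow members are steps that start from one molecule, from two public data sets, recomputed here. Membership goes by the changing bonds and by which of them share an atom, not by what else the molecule bears; the largest member has 9 non-hydrogen atoms.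

One neutral molecule gives two, and the hydrogens that it loses stand on adjacent atoms. C7-H7 breaks and O8-H8 breaks. H8-H7 forms, and that new bond is the whole of the dihydrogen molecule `[H][H]`. C7-O8 rises to a double bond. At the saddle point the reacting atoms C7, O8, H8 and H7 form a ring of four atoms. New in the product `CC(C)=C(C)N[C:7](N)=[O:8]` is the carbonyl group of a urea: C7 now bears O8 and the two nitrogens, and O8 bears no hydrogen.

Counted from the minimum at the reactant end of the path: electronic energies, gas phase, geometries from B3LYP-D3(BJ)/def2-SVP throughout. This step's barrier is 55.6 kcal/mol at B3LYP-D3(BJ)/def2-SVP and 59.5 kcal/mol at ωB97M-V/def2-TZVP: it moves by +3.9 kcal/mol. Of its class 106 steps are computed alike: for them that move has a median of +2.6 kcal/mol, and eight of ten lie between +1.9 kcal/mol and +5.4 kcal/mol: this step lies inside that span. A median move of +2.6 kcal/mol is less than the scatter around it: the allowance counts for more than the median; take the barrier at B3LYP-D3(BJ)/def2-SVP of a next step computed alike and add the median of its class; the barrier at ωB97M-V/def2-TZVP should lie within 2.8 kcal/mol of that: in the class itself that held for eight of ten or more of the steps. This step itself: 55.6 kcal/mol at B3LYP-D3(BJ)/def2-SVP against 59.5 kcal/mol at ωB97M-V/def2-TZVP, 3.9 kcal/mol apart; with the median added 58.2 kcal/mol, 1.3 kcal/mol apart: within the allowance. This step is itself among the 106 steps counted.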